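Which bonds change in this step, and between which atoms?

The ring of atoms in which the bonds change takes three atoms from one molecule and two from the other, as the labels show: `[N-:9]=[N+:7]=[O:2].C=CCN1C(=O)[CH:6]=[CH:5]C1=O>>C=CCN1C(=O)[C@H:6]2[O:2][N:7]=[N:9][C@H:5]2C1=O`. As drawn, from left to right, this step is a 1,3-dipolar cycloaddition of nitrous oxide to an alkene.

On the left stand two molecules. Nitrous oxide is a chain of three atoms, N9, N7 and O2, with N7 in the middle; it is drawn with a negative formal charge on N9 and a positive one on N7. The other molecule is a maleimide whose ring nitrogen carries an allyl group. Its reacting alkene is the ring's C6-C5 double bond, and C5 and C6 each carry one hydrogen and one carbonyl group. On the right stands one molecule, and its drawing holds no formal charge. Two bonds form: O2-C6 joins the oxygen end of the nitrous oxide to C6, and N9-C5 joins its nitrogen end to C5. O2-N7 drops to a single bond, and C6-C5 drops to a single bond as well. The product's new ring has five atoms, one oxygen, two nitrogens and two carbons, and it shares the C6-C5 bond with the maleimide ring. C5 and C6 are drawn as stereocentres in the product.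

The two reaction energies told here are taken between the separate, relaxed molecules of the two sides, as the product side's energy less the reactant side's; throughout this class two molecules become one; everything here is at B3LYP-D3(BJ)/def2-SVP in the gas phase, the geometries and harmonic frequencies too. For this step the calculation gives a reaction energy of -3.6 kcal/mol in electronic energy and of -0.8 kcal/mol with zero-point energy: its correction is +2.8 kcal/mol. The correction is a change in zero-point energy, the energy that every vibration keeps even at absolute zero: where two molecules join, part of their translation and rotation turns into new vibrations, which add to the product side's zero-point energy. Taking every class together, over 22,029 computed steps in which two molecules become one, none larger than 28 non-hydrogen atoms, the median of the corrections is +4.5 kcal/mol and four in five fall between +3.4 kcal/mol and +5.6 kcal/mol; for a step whose class is not counted, that gives: electronic reaction energy plus 4.5 kcal/mol, margin 1.1 kcal/mol. That margin comes from the classes counted, most of them cycloadditions, and holds less often outside them. For the 152 steps counted in this class alone the correction has a median of +3.0 kcal/mol and spans +2.5 kcal/mol to +3.4 kcal/mol in four cases of five; this step lies inside that range. The reaction energy with zero-point energy of a further step of this class is estimated by its electronic reaction energy plus 3.0 kcal/mol, the margin being 0.5 kcal/mol (how far that range reaches from its median); what the margin covers is the correction's spread, not the error of a reaction energy. The coarser rule, worked on this step, gives 0.9 kcal/mol where the calculation has -0.8 kcal/mol: 1.7 kcal/mol apart, outside the coarser rule's margin of 1.1 kcal/mol. With the class known, -3.6 kcal/mol plus 3.0 kcal/mol comes to -0.6 kcal/mol, which leaves 0.2 kcal/mol to the computed -0.8 kcal/mol, inside the class's margin of 0.5 kcal/mol; here the class's rule comes nearer.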